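`N/[CH:8]=[N:1]\O[C:6](O)=[CH2:7]`

Where do the bonds change in this step? At the saddle point they change in a ring of four reacting atoms, C6, C7, C8 and N1, which you can find in the reaction as drawn: `N/[CH:8]=[N:1]\O[C:6](O)=[CH2:7]>>N[CH:8]1[N:1]2O[C:6]2(O)[CH2:7]1`. The bonds that change in this step: a carbon-carbon bond forms, a carbon-nitrogen bond forms, a carbon-carbon double bond becomes a single bond and a carbon-nitrogen double bond becomes a single bond; the members of its class, steps that start from one molecule, drawn from a public data set and recomputed here, share this pattern. The sorting looks at the changing bonds and at which of them share an atom, at nothing beyond in the molecule; the members hold up to 9 non-hydrogen atoms. What are you looking at on the left? It is one open-chain molecule with two double bonds, linked through an oxygen. C8 bears the amino group and a hydrogen, and it is double-bonded to N1. N1 carries the linking oxygen, which leads on to C6. C6 bears a hydroxyl group and is double-bonded to C7, a methylene end. Which atoms meet? C8-C7 forms at one side of the molecule, and C6-N1 forms at the other. C6-C7 drops to a single bond. C8-N1 drops to a single bond as well. What is new on the right? The product is bicyclic. A ring of three atoms now holds N1, the oxygen and C6, and another ring through C7 and C8 is fused to it along the new carbon-nitrogen bond. N1 now bears three ring bonds and no hydrogen. C6 now bears the hydroxyl group and three ring bonds, and C7 is a methylene group in the ring, between C6 and C8. B3LYP-D3(BJ)/def2-SVP, gas phase, for energies, geometries and harmonic frequencies alike; in this class one molecule passes through the saddle point, and both barriers count from the minimum at the reactant end of the path. To the electronic barrier is added the change in zero-point energy, the energy that a molecule's vibrations keep even at absolute zero. This step's barrier: 74.7 kcal/mol in electronic energy, 73.1 kcal/mol with zero-point energy; the correction is -1.6 kcal/mol. Four in five of 77 counted steps of the class show a correction from -2.8 kcal/mol to -0.5 kcal/mol, median -1.9 kcal/mol; this step's correction lies inside that range. For a further step of the class: its electronic barrier less 1.9 kcal/mol, margin 1.4 kcal/mol: enough in at least four of five counted steps. Checked on this step itself: 72.8 kcal/mol from the rule, 73.1 kcal/mol from the calculation, a distance of 0.3 kcal/mol, inside the margin.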